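`C/[N+:9]([CH2-:10])=[CH:8]/[C:2](C)=[O:1].CO[C:4]#[CH:3]>>CO[C:4]1=[CH:3][CH2:10][N:9](C)[C@H:8]1[C:2](C)=[O:1]`

`C/[N+:9]([CH2-:10])=[CH:8]/[C:2](C)=[O:1].CC(C)[C:4]#[CH:3]>>CC(C)[C:4]1=[CH:3][CH2:10][N:9](C)[C@@H:8]1[C:2](C)=[O:1]`

Each of the two reactions drawn here, read from left to right, is a 1,3-dipolar cycloaddition of an azomethine ylide to an alkyne.

The single change between the two structures is the group on C4 of the alkyne: a methoxy group, bonded through its oxygen, in the methoxy member, and an isopropyl group, bonded through its central carbon, in the isopropyl member. C4 is itself a reacting atom, so the group sits directly on an atom that gains a bond. The other alkyne carbon, C3, carries a hydrogen. The azomethine ylide is the same molecule in both members. Its nitrogen, N9, carries a methyl group and the positive charge; C10, a methylene end on N9, carries the negative charge; C8, double-bonded to N9, carries one hydrogen and an acetyl group, with C2 as the carbonyl carbon and O1 as its oxygen. In both members two bonds form, C8-C4 and C10-C3, and none breaks as drawn. The triple bond C4-C3 becomes a double bond, and the double bond C8-N9 becomes a single bond. Each product is neutral and holds a five-membered ring of one nitrogen and four carbons. The ring's carbon-carbon double bond bears the methoxy group in one product and the isopropyl group in the other.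

Either member's barrier starts from the separated molecules; every barrier below is an electronic energy in the gas phase; two barriers that lie 1.0 kcal/mol or less apart count as too close to call; one set of geometries, from B3LYP-D3(BJ)/def2-SVP, serves both levels.

For the methoxy member the barrier at M06-2X/def2-TZVP is 5.7 kcal/mol, for the isopropyl member it is 7.3 kcal/mol; the gap is 1.6 kcal/mol, and the lower barrier is the methoxy member's.

The barriers at ωB97M-V/def2-TZVP are 4.9 kcal/mol for the methoxy member and 6.7 kcal/mol for the isopropyl member; the methoxy member's is the lower by 1.8 kcal/mol.

Going from M06-2X/def2-TZVP to ωB97M-V/def2-TZVP, the barrier of the methoxy member moves by -0.8 kcal/mol, that of the isopropyl member by -0.6 kcal/mol; the isopropyl member's barrier less the methoxy member's makes a gap of +1.6 kcal/mol before the change and of +1.8 kcal/mol after, a move of 0.2 kcal/mol.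

Across 120 counted pairs of 121 reactions in this class, a gap moves by 0.2 kcal/mol in the median where a barrier moves by 0.7 kcal/mol (sizes alone), and by 0.3 kcal/mol or less in eight pairs of ten; where the gap is called at M06-2X/def2-TZVP, in 74 pairs, the order holds at ωB97M-V/def2-TZVP in 67, turns in none and is too close to call in 7; this pair is one of those counted.

For a further pair of this class, the estimate of the gap at ωB97M-V/def2-TZVP is the gap at M06-2X/def2-TZVP, to within 0.3 kcal/mol in eight cases of ten; a barrier by itself moves by 0.7 kcal/mol in the median, at least twice as far as a gap (0.2 kcal/mol); how true either level is lies outside these numbers.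

For this pair the gap's move is 0.2 kcal/mol: within the 0.3 kcal/mol that covers eight cases of ten; and the order stands: the lower barrier is the methoxy member's at M06-2X/def2-TZVP and at ωB97M-V/def2-TZVP.

How often such an estimate holds was counted on some computed cases of the class; for further cases it may hold less often.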